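The bonds to be made and broken are read from the labels of the reaction `Cl[C:5]([CH:3]=[CH2:4])=[CH2:2].CC[C:6](C)=[S:7]>>CC[C@:6]1(C)[CH2:4][CH:3]=[C:5](Cl)[CH2:2][S:7]1`. The step drawn here, read from left to right, is a hetero-Diels-Alder reaction of a diene with a thiocarbonyl compound. Two bonds form, C4-C6 and C2-S7, and no bond breaks outright. The diene `Cl[C:5]([CH:3]=[CH2:4])=[CH2:2]` is a chain of four carbons in the sequence C2, C5, C3, C4, with double bonds at C5-C2 and C4-C3; C2 and C4 are methylene ends, C3 bears one hydrogen, and C5 bears the chlorine. The thiocarbonyl compound `CC[C:6](C)=[S:7]` carries a methyl group and an ethyl group on C6, which is doubly bonded to S7. C4-C3 and C5-C2 each drop to a single bond, C3-C5 rises to a double bond, and C6-S7 drops to a single bond. The product `CC[C@:6]1(C)[CH2:4][CH:3]=[C:5](Cl)[CH2:2][S:7]1` has a new six-membered ring containing sulfur, in which C6 is a stereocentre bearing the methyl group, the ethyl group, C4 and S7, and C5 keeps its chlorine on the new ring double bond. Geometries from B3LYP-D3(BJ)/def2-SVP; on them electronic energies in the gas phase, barriers from the separated molecules. From B3LYP-D3(BJ)/def2-SVP to ωB97M-V/def2-TZVP this step's barrier goes from 8.2 kcal/mol to 14.6 kcal/mol: by +6.4 kcal/mol. The median move among 148 steps of its class computed alike is +6.1 kcal/mol; between +3.9 kcal/mol and +7.2 kcal/mol fall eight of ten moves: this step lies inside that span. The class's median added to the barrier at B3LYP-D3(BJ)/def2-SVP estimates the barrier at ωB97M-V/def2-TZVP for a next step computed alike, 2.2 kcal/mol being the allowance: no fewer than eight of ten counted steps lay within the allowance. This step's own barriers, 8.2 kcal/mol at B3LYP-D3(BJ)/def2-SVP and 14.6 kcal/mol at ωB97M-V/def2-TZVP, differ by 6.4 kcal/mol; counting the median in, the sum is 14.3 kcal/mol, the distance 0.3 kcal/mol: within the allowance. This step is one of the 148 steps counted.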